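A: Look at the groups as drawn: `c1ccn([C@H]2[C@@H]([C@@H]([C@@H](CO)O2)O)O)c1[CH:5]=[O:11].[C@@H]1([N:9](CCC1)/[CH:4]=[CH:3]\C)[C:2](=O)[OH:6]>>O1[C@H]([C@H](O)[C@@H]([C@H]1CO)O)n1c([C@@H:5]([OH:11])[C@H:3](/[CH:4]=[N+:9]2\CCC[C@H]2[C:2]([O-:6])=O)C)ccc1`. C5 is an aldehyde carbon, double-bonded to O11, and it sits on a pyrrole ring whose nitrogen bears a five-membered ring with hydroxyl groups.

B: And the other partner?

A: C3 carries a methyl group and is double-bonded to C4. C4 sits on N9, the nitrogen of a pyrrolidine ring. The ring carbon next to N9 bears the carboxylic acid, with C2 as its carbon and H6 on O6.

B: Which bonds change?

A: C5-C3 forms and O11-H6 forms, while H6-O6 breaks. C4-C3 becomes single, N9-C4 turns into a double bond and O11-C5 drops to a single bond. In the product N9 carries a positive charge and O6 a negative one.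

A: In kind, the step is an addition of a proline enamine to an aldehyde.

B: What is the barrier, and does one saddle point give one number?

A: Fix the terms: the zero is the separate molecules, with gas-phase electronic energy, except where stated. The source of the energies and structures is a neural network potential named OrbMol v2. In the calculation the saddle point carries an 11.0 kcal/mol barrier, in electronic energy, above the separate molecules. A single starting conformer underlies the barrier.

B: And in free energy?

A: Free energy (low modes after Grimme, at 298 K and 1 atm) instead of electronic energy raises the barrier measured from the separated molecules by 15.0 kcal/mol. The computed figure is a 26.0 kcal/mol barrier, in free energy, above the isolated molecules.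

B: What does the treatment of low modes do?

A: Each vibration's entropy is taken between that of an oscillator and that of a free rotor, and the softer the vibration, the closer it lies to the rotor.

B: Is there a second place to count from?

A: Yes: the calculation also has a 19.9 kcal/mol barrier, in electronic energy, above the complex of both partners. The electronic barrier is 8.9 kcal/mol higher from the complex of both partners than from the separate molecules. Beside it stands a 20.4 kcal/mol barrier, in free energy, above the two partners' complex.

B: And where does the step lead?

A: The step shows a reaction energy of 3.7 kcal/mol, in electronic energy, from the first minimum to the last (from the complex, not from the separate molecules). The potential imitates ωB97M-V/def2-TZVPD. To agree with DFT on steps of this kind, the energy of the saddle point was lowered by three tenths of a kcal/mol. Electronic energies include no zero-point energy, while a hydrogen moves in this step.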